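Notes to self, this step: `C[Si](C)(C)[N:3]=[N+:6]=[N-:9].COC(=O)OC[C:5]#[CH:8]>>COC(=O)OC[c:5]1[n:9][n:6][n:3]([Si](C)(C)C)[cH:8]1`.

The forecaster thought of the alkyne first and judged it nearly unactivated. It reasoned that the methylene spacer should insulate the triple bond from the carbonate and leave only a mild inductive pull on it.

As drawn, from left to right, this step is a 1,3-dipolar cycloaddition of an azide to an alkyne. Partner A is `C[Si](C)(C)[N:3]=[N+:6]=[N-:9]`, which bears N3, N6 and N9, and partner B is `[CH:8]#[C:5]COC(=O)OC`, which bears C5 and C8.

Reading the drawing: the azide is a chain of three nitrogens, with the trimethylsilyl group on N3 and N9 free at the other end. The triple bond runs between C5 and C8. C5 carries the methylene group of the methyl carbonate side chain, and C8 carries a hydrogen. The new bonds are N3-C8 and N9-C5, so a five-membered ring closes from three nitrogens and two carbons, and the silyl group stays on N3.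

Back to the forecast. The forecaster reasoned that neither partner should have a strong frontier-orbital bias. It expected the addition to be slow, and it reasoned from there to a figure for the electronic barrier above the complex of the two partners. The forecaster reasoned that bending the linear azide should be the main cost of that barrier. It concluded that the transition state should resemble neither reactant nor product strongly and should be central. For the lengths it expected two effects to work against each other. The forecaster mistook N9 for the more nucleophilic end, which in an azide is the substituted nitrogen (here N3), but noted that N9 should pair with the more substituted carbon C5. N3 should approach the terminal carbon C8, and the forecaster judged that carbon the more electrophilic end. The forecaster concluded that these effects should partly cancel and leave N3-C8 slightly shorter than N9-C5.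

Now the calculation, from the saddle point outward. The path runs in one stage, and along the path N3-C8 and N9-C5 change together. The reacting atoms N3, N6, N9, C5 and C8 form a ring of five atoms there.

Take the bond to the terminal carbon. The optimised saddle point has N3-C8 measuring 2.12 Å at the transition state. The forecast of 2.18 Å for N3-C8 was 0.06 Å too long, which counts as a hit. Over on the substituted carbon, the same structure has N9-C5 measuring 2.19 Å. The forecast of 2.26 Å for N9-C5 was 0.07 Å too long, which counts as a hit. N9-C5 at the transition state, 2.19 Å, is longer than N3-C8, 2.12 Å. The closed ring has N3-C8 measuring 1.36 Å at the product end of the path and N9-C5 measuring 1.36 Å.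

Now the bonding at the saddle point, where the charges are IAO charges and the bond orders are of Wiberg's kind, in the IAO basis, at B3LYP-D3(BJ)/def2-SVP. The new bonds show N3-C8 with a bond order of 0.32 at the transition state and N9-C5 with a bond order of 0.29. The bonds already in place give N3-N6 with a bond order of 1.50, N6-N9 with a bond order of 2.11 and C8-C5 with a bond order of 2.52. On progress, N3-C8 stands at 25% of its change in bond order, and N9-C5 stands at 22% of its change in bond order. The two forming bonds have made 24% of their change in bond order on average. N3-C8 and N9-C5 are about equally far along at the transition state. The blind forecast that the transition state would be central does not hold: the transition state is early.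

On charge: partner A has given up 0.03 e of charge at the transition state, and partner B has taken up 0.03 e of charge at the transition state.

The energy question comes last. The setting, unless another is named: electronic energy, M06-2X/def2-TZVP//B3LYP-D3(BJ)/def2-SVP, the gas phase, with a barrier measured from the complex of the two partners. For the whole step the calculation lands on a reaction energy that comes to -59.8 kcal/mol in electronic energy between the minima at the two ends of the path at M06-2X/def2-TZVP//B3LYP-D3(BJ)/def2-SVP in the gas phase. The medium gets one look. At B3LYP-D3(BJ)/def2-SVP, in electronic energy, the SMD (solvation model based on density) continuum model of acetonitrile in place of the gas phase lowers the barrier, counted from the complex of the two partners, by 1.5 kcal/mol. Then the other solvent: at B3LYP-D3(BJ)/def2-SVP, in electronic energy, the SMD (solvation model based on density) continuum model of toluene in place of the gas phase lowers the barrier, counted from the complex of the two partners, by 1.4 kcal/mol.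

Finally, the barrier itself. One set of structures, the saddle point and the minima on both sides as optimised at B3LYP-D3(BJ)/def2-SVP, gives a barrier in electronic energy above the complex of the two partners in the gas phase of 24.6 kcal/mol at B3LYP-D3(BJ)/def2-SVP, 21.4 kcal/mol at B3LYP/6-31G(d), 23.1 kcal/mol at PBE0-D3(BJ)/def2-TZVP, 26.5 kcal/mol at ωB97X-D/6-311+G(d,p) and 28.2 kcal/mol at M06-2X/def2-TZVP. The blind forecast of 27.0 kcal/mol for the barrier in electronic energy above the complex of the two partners at M06-2X/def2-TZVP//B3LYP-D3(BJ)/def2-SVP in the gas phase was 1.2 kcal/mol too low, which counts as a hit.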